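Let us start with what is drawn on the board: `F[C:9]([C+](Cl)[CH:5]=[CH2:2])=[CH2:6]>>F[C:9]1=C(Cl)[CH+:5][CH2:2][CH2:6]1`. The cationic carbon in the middle of the chain carries a chlorine and has a neighbour on each side. On one side stands C5, joined by a double bond to the methylene end C2. On the other side stands C9, which carries the fluorine and is joined by a double bond to the methylene end C6. The two methylene ends are the atoms that have to meet. C2-C6 forms, C2-C5 drops to a single bond, and C9-C6 drops to a single bond. The product as drawn is a five-membered ring, with the chlorine and the fluorine on the two carbons of its double bond and the positive charge on C5.

As drawn, from left to right, this step is a 4 pi electrocyclic ring closure of a pentadienyl cation.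

How high is the barrier to this closure? From which point do we count it, and how far does the number move when we change the method or the surroundings?

Before we write any number down, we fix the convention: what follows is electronic energy at ωB97M-V/def2-TZVP on geometries from B3LYP-D3(BJ)/def2-SVP in the gas phase wherever nothing else is named, with each barrier counted from the reactant at its lowest located minimum. For this closure the calculation arrives at a barrier in electronic energy above the reactant at its lowest located minimum at ωB97M-V/def2-TZVP//B3LYP-D3(BJ)/def2-SVP in the gas phase that comes to 10.9 kcal/mol.

Now we take the same saddle point and ask about the zero. The minimum at the reactant end of the path is a starting point of its own, and from it we have a barrier in electronic energy above the minimum at the reactant end of the path at ωB97M-V/def2-TZVP//B3LYP-D3(BJ)/def2-SVP in the gas phase that comes to 7.8 kcal/mol.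

Next we leave the structures alone and change the method. Keeping the structures of the saddle point and of the minima on both sides as B3LYP-D3(BJ)/def2-SVP gave them, the barrier in electronic energy above the reactant at its lowest located minimum in the gas phase is 14.1 kcal/mol at B3LYP-D3(BJ)/def2-SVP, 9.9 kcal/mol at PBE0-D3(BJ)/def2-TZVP, 11.6 kcal/mol at ωB97X-D/6-311+G(d,p) and 10.9 kcal/mol at ωB97M-V/def2-TZVP. Let us take the shifts one at a time: going from B3LYP-D3(BJ)/def2-SVP to PBE0-D3(BJ)/def2-TZVP//B3LYP-D3(BJ)/def2-SVP, in electronic energy in the gas phase, lowers the barrier, counted from the reactant at its lowest located minimum, by 4.2 kcal/mol. Likewise, going from B3LYP-D3(BJ)/def2-SVP to ωB97X-D/6-311+G(d,p)//B3LYP-D3(BJ)/def2-SVP, in electronic energy in the gas phase, lowers the barrier, counted from the reactant at its lowest located minimum, by 2.5 kcal/mol.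

Last, we surround the cation with a continuum. Going from the gas phase to a conductor-like polarizable continuum model of acetonitrile at B3LYP-D3(BJ)/def2-SVP, in electronic energy, lowers the barrier, counted from the reactant at its lowest located minimum, by 3.8 kcal/mol, and going from the gas phase to the SMD (solvation model based on density) continuum model of acetonitrile at B3LYP-D3(BJ)/def2-SVP, in electronic energy, lowers the barrier, counted from the reactant at its lowest located minimum, by 5.7 kcal/mol. For the other medium on our board, going from the gas phase to a conductor-like polarizable continuum model of toluene at B3LYP-D3(BJ)/def2-SVP, in electronic energy, lowers the barrier, counted from the reactant at its lowest located minimum, by 2.0 kcal/mol, and going from the gas phase to the SMD (solvation model based on density) continuum model of toluene at B3LYP-D3(BJ)/def2-SVP, in electronic energy, lowers the barrier, counted from the reactant at its lowest located minimum, by 2.9 kcal/mol.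

Where does the closure lead? The closure has a reaction energy of -29.5 kcal/mol in electronic energy between the minima at the two ends of the path at ωB97M-V/def2-TZVP//B3LYP-D3(BJ)/def2-SVP in the gas phase. It also has a reaction energy of -24.9 kcal/mol in electronic energy between the minima at the two ends of the path at B3LYP-D3(BJ)/def2-SVP in the gas phase.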